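Bonds to make and break in `C[BH-:7](C)[O+:5]=[CH:4]C1CCC1>>C[B:7](C)[O:5][CH2:4]C1CCC1`: H7-C4 is new on the right, and B7-H7 is gone. The step drawn here, read from left to right, is a hydride shift from boron to carbon in the Lewis adduct of a borane and a carbonyl compound. The left side is one molecule with two formal charges, plus on O5 and minus on B7. B7 carries two methyl groups, H7 and O5, four bonds in all. O5 is double-bonded to C4 and single-bonded to B7. C4 bears one hydrogen and a cyclobutyl group. The right side is one neutral molecule, with no formal charge on any atom. H7 passes from B7 to C4, and C4 is now a methylene carbon with two hydrogens, joined to the cyclobutyl group and to O5. C4-O5 drops to a single bond. B7 has three bonds: the two methyl groups and O5. O5 has two single bonds, one to C4 and one to B7. The energies are electronic, in the gas phase; each reaction energy is taken between the reactant and the product, each at its lowest located minimum; one set of geometries, optimised at B3LYP-D3(BJ)/def2-SVP, serves both levels. This step's reaction energy reads -44.8 kcal/mol at B3LYP-D3(BJ)/def2-SVP and -43.6 kcal/mol at B3LYP-D3(BJ)/def2-TZVP, a shift of +1.2 kcal/mol. For this class (253 counted steps), the shift has a median of +1.1 kcal/mol, eight of ten from +0.3 kcal/mol to +1.5 kcal/mol; this step is among those counted and lies inside that span. For a further step of this class, the class's rule gives its reaction energy at B3LYP-D3(BJ)/def2-TZVP as the one at B3LYP-D3(BJ)/def2-SVP plus 1.1 kcal/mol; the margin is 0.8 kcal/mol, as far as that span reaches from the median; the margin is on the shift between the two levels alone, not on how accurate either level is. This step by the rule: -44.8 kcal/mol plus 1.1 kcal/mol comes to -43.7 kcal/mol, where B3LYP-D3(BJ)/def2-TZVP gives -43.6 kcal/mol; the difference, 0.1 kcal/mol, is inside the margin.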